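Several groups sit on or next to the reacting atoms in `[CH:7](=[CH2:6])CN(c1[c:5]cc(N=C=S)cc1Cl)C(c1c(c2c(cc1)cccc2)O)=O>>c12ccccc1c(c(cc2)C(N1C[CH:7][CH2:6][c:5]2cc(N=C=S)cc(Cl)c21)=O)O`. C5 is the radical carbon of the aryl ring, bonded to the ring carbon that bears the amide nitrogen. A chlorine sits on the other ring carbon beside that nitrogen-bearing carbon, and the isothiocyanate group sits two ring positions from C5. The nitrogen also carries the hydroxynaphthoyl carbonyl and the allyl group, whose terminal C6 is double-bonded to C7.

Read left to right, the step is a six-membered ring closure by an aryl radical on an allyl group.

Which bonds change? C6-C5 forms, and C6-C7 falls to a single bond. The product carries its unpaired electron at C7.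

How hard should this closure be? The forecaster reasoned that a localized aryl radical would be very reactive. It argued that trading a pi bond for a carbon-carbon sigma bond should release much energy and give a long forming bond at the saddle point. The tether should add some cost, because the allyl group would have to swing toward C5 and the aryl ring would have to rotate. So the forecaster expected a barrier somewhat above that of an intermolecular addition.

How far apart are the reacting carbons at the transition state? The calculation gives C6-C5 at 2.35 Å in the transition state and C6-C7 at 1.34 Å at the transition state. The alkene bond of the reactant appears as C6-C7 at 1.32 Å at the path's reactant end. The blind guess of 2.27 Å for C6-C5 in the transition state lay 0.08 Å too short.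

How high does the barrier lie? The scale is gas-phase electronic energy, from the reactant-side minimum. The neural network potential OrbMol v2 provided the energies and structures. The closure comes with a barrier that comes to 3.3 kcal/mol. The blind forecast of 8.0 kcal/mol for the barrier was 4.7 kcal/mol too high. The path began from one starting conformer.

Where does the step finish? The closed ring shows C6-C5 of length 1.51 Å in the path's last minimum and C6-C7 at 1.49 Å at the product end. The balance of the step is a reaction energy of -39.8 kcal/mol from start to end of the path. The potential was fitted to ωB97M-V with def2-TZVPD.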